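Exam question: which bonds change when the alkyne and the borane drawn here combine, and what does this step say for a further step of its kind? The alkyne `[CH:7]#[C:9]SC` is a terminal one: C9 bears a methylthio group through sulfur, and C7 bears a hydrogen. The borane `C[BH:6]C` has two methyl groups and the hydrogen H6 on B6. The step as drawn is `CS[C:9]#[CH:7].C[BH:6]C>>CS/[CH:9]=[CH:7]/[B:6](C)C`. As drawn, from left to right, this step is a hydroboration of an alkyne by a free monomeric borane, boron and hydrogen adding to one side over four centres. The product `CS/[CH:9]=[CH:7]/[B:6](C)C` is a single molecule built from both reactants, an alkene with the methylthio group on one carbon and the dimethylboryl group on the other. On the product side C7-B6 is new at the terminal carbon and C9-H6 is new at the sulfur-bearing carbon, while B6-H6 is gone: H6 passes from B6 to C9. C7-C9 is triple in the alkyne and double in the product, with the sulfur on C9 and the boron on C7 drawn trans across it. B6 has three carbon neighbours in the product, C7 among them. All energies are electronic energies in the gas phase; reaction energies are differences between the separate, relaxed molecules of the two sides; the geometries come from B3LYP-D3(BJ)/def2-SVP and stay the same at both levels. This step's reaction energy reads -55.0 kcal/mol at M06-2X/def2-TZVP and -56.3 kcal/mol at ωB97M-V/def2-TZVP; that is a shift of -1.3 kcal/mol. Over 104 counted steps of this class, the shift has its median at -1.9 kcal/mol; -2.3 kcal/mol to -1.4 kcal/mol holds eight of ten; among those counted, this step lies over that span. On a further step of the class, take 1.9 kcal/mol off its reaction energy at M06-2X/def2-TZVP to estimate the one at ωB97M-V/def2-TZVP, allowing 0.5 kcal/mol (how far that span reaches from its median); such a margin covers the move from one level to the other and says nothing of the error left at the second. This step by the rule: -55.0 kcal/mol less 1.9 kcal/mol comes to -56.9 kcal/mol, where ωB97M-V/def2-TZVP gives -56.3 kcal/mol; the difference, 0.6 kcal/mol, is outside the margin.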